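`CC/[CH:9]=[N+:4](/C)[O-:5].c1cncc([C:8]#[CH:7])c1`

The bonds to be made are C9-C8 and O5-C7, and the step that makes them is drawn as `CC/[CH:9]=[N+:4](/C)[O-:5].c1cncc([C:8]#[CH:7])c1>>CC[C@@H:9]1[N:4](C)[O:5][CH:7]=[C:8]1c1cccnc1`. As drawn, from left to right, this step is a 1,3-dipolar cycloaddition of a nitrone to an alkyne. No bond is drawn as broken outright: C9-N4 drops to a single bond, C8-C7 is a triple bond on the left and a double bond on the right, and N4-O5 is drawn as a single bond on both sides.

In the nitrone, C9 carries the ethyl group and one hydrogen, N4 carries the methyl group and a formal positive charge, and O5 carries a formal negative charge. C9 and O5 are both joined to N4, so the nitrone offers its two reacting ends across that nitrogen. In the alkyne, C8 carries a pyridine ring, attached through a carbon that is not adjacent to the ring nitrogen, and C7 is the terminal carbon with its hydrogen. C8 and C7 are directly bonded, so the alkyne offers two neighbouring ends. The pairing as drawn joins C9 to the ring-bearing C8 and O5 to the hydrogen-bearing C7. The ring of the product holds five atoms, C9, N4, O5, C7 and C8, and the formal charges on N4 and O5 are gone. C9 is a stereocentre in the product as drawn.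

The structures leave open how high the barrier stands, where along the path the transition state lies and how the distances between the reacting atoms run. Energies are given in electronic energy at B3LYP-D3(BJ)/def2-SVP in the gas phase and a barrier is counted from the complex of the two partners, unless something else is named. The bond orders are of Wiberg's kind, in the IAO basis.

How long are C9-C8 and O5-C7 on the climb? 25% into the stretch of the path in which the bonds change, the electronic energy at B3LYP-D3(BJ)/def2-SVP in the gas phase stands at 13.9 kcal/mol above the complex of the two partners; C9-C8 is 2.48 Å long (bond order 0.14), O5-C7 is 2.17 Å long (0.21). Where does the transition state lie? The transition state comes at 41% of the stretch of the path in which the bonds change. Does that count as early or late? Early or late is judged here by the bond orders: on average the two forming bonds have come 31% of their way at the transition state (early under 40%, late over 60%), which makes it early; the place on the way, in per cent of the stretch, is a second measure. How high does the transition state stand? The calculation gives a barrier that comes to 16.5 kcal/mol in electronic energy above the complex of the two partners at B3LYP-D3(BJ)/def2-SVP in the gas phase. Beside it stands a barrier that comes to 19.4 kcal/mol in electronic energy above the complex of the two partners at ωB97M-V/def2-TZVP//B3LYP-D3(BJ)/def2-SVP in the gas phase. Along the path the bonds change in one stage.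

How long are C9-C8 and O5-C7 on the descent? 97% into the stretch of the path in which the bonds change, the electronic energy at B3LYP-D3(BJ)/def2-SVP in the gas phase stands at 28.4 kcal/mol below the complex of the two partners; C9-C8 is 1.60 Å long (bond order 0.92), O5-C7 is 1.40 Å long (1.03). From the point at 97% of that stretch the energy has 14.0 kcal/mol yet to fall to the minimum at the product end of the path. This step has a -42.4 kcal/mol reaction energy in electronic energy between the minima at the two ends of the path at B3LYP-D3(BJ)/def2-SVP in the gas phase.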